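For `[BH3-:3][NH3+:1].c1ccc(/[CH:8]=[N:4]/c2ncco2)cc1>>[BH2:3][NH2:1].c1ccc([CH2:8][NH:4]c2ncco2)cc1`, which bonds have to be made and broken, what does the barrier of this step come to in two kinds of calculation, and what do I allow for on a next step of its class?

H1-N4 and H3-C8 are the two bonds to make; H1-N1 and B3-H3 are the two bonds to break. The step drawn here, read from left to right, is a transfer of two hydrogens from an amine borane to an imine.

Let us read the two molecules on the left, one at a time. The amine borane is `[BH3-:3][NH3+:1]`: B3 and N1 are joined by one bond, and each carries three hydrogens. B3 is drawn with a formal negative charge and N1 with a formal positive charge. Of the three hydrogens on B3, H3 is the one that leaves, and the other two stay on boron. Of the three on N1, H1 is the one that leaves, and the other two stay on nitrogen.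

The imine is `[CH:8](=[N:4]\c1ncco1)/c1ccccc1`. Its reacting unit is the double bond C8-N4. C8 carries one hydrogen and a phenyl ring. N4 carries no hydrogen; its substituent is a five-membered ring made of one oxygen, one nitrogen and three carbons, attached to N4 through the ring carbon that lies between that oxygen and that nitrogen.

H3 passes from B3 to C8, the carbon end of the double bond, and H1 passes from N1 to N4, the nitrogen end. C8-N4 drops to a single bond. In `c1ccc([CH2:8][NH:4]c2ncco2)cc1`, C8 bears two hydrogens and the phenyl ring, and N4 bears the former H1 and the five-membered ring. In `[BH2:3][NH2:1]`, B3 and N1 remain joined, each with two hydrogens, and the formal charges are gone.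

Geometries from B3LYP-D3(BJ)/def2-SVP; on them electronic energies in the gas phase, barriers from the separated molecules. Between M06-2X/def2-TZVP and ωB97M-V/def2-TZVP this step's barrier moves by +0.8 kcal/mol: from 7.8 kcal/mol to 8.6 kcal/mol. That move has a median of +1.5 kcal/mol in its class (44 steps computed alike) and runs from +0.8 kcal/mol to +2.1 kcal/mol in eight of ten: this step lies at the lower edge of that span. In eight of ten or more of these steps the class's median, added to the barrier at M06-2X/def2-TZVP, gave the barrier at ωB97M-V/def2-TZVP to within 0.7 kcal/mol: on a next step of the class computed alike allow for that much. This step's own sum, 9.3 kcal/mol, misses its barrier at ωB97M-V/def2-TZVP by 0.7 kcal/mol: within the allowance.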